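Start with the drawing: `F/[CH:4]=[CH:7]/[CH:3]=[CH2:9].C1COC([CH:5]=[O:2])O1>>F[C@H:4]1[CH:7]=[CH:3][CH2:9][O:2][C@@H:5]1C1OCCO1`. A fluorine sits on C4, at one end of the diene, and the other end, C9, is a plain methylene. The aldehyde carbon C5 carries a five-membered acetal ring, attached through the ring carbon that sits between two oxygens. Two bonds form, C4-C5 and C9-O2, and they close a six-membered ring that contains O2. In the drawn product, C7-C3 rises to a double bond, while C4-C7 and C3-C9 each drop to a single bond. C5-O2 also drops to a single bond. Fluorine and the acetal ring end up on neighbouring ring carbons, and the saddle point treated here is the exo one.

The step drawn here, read from left to right, is a hetero-Diels-Alder reaction of a diene with a heterodienophile.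

The forecaster judged that the acetal on C5 would pull on electrons only mildly. It reasoned that the aldehyde would therefore act as an ordinary carbonyl. It thought that fluorine on C4 would lower the diene's electron-donating power a little. From these features, a barrier somewhat above that of the all-carbon parent case was expected. For the overall energy change, the forecaster reasoned that the step would trade two pi bonds for two sigma bonds. It argued that the carbonyl pi bond would be a strong one to lose and that the new carbon-oxygen sigma bond would not repay it in full. It thought that the fluorine and the acetal on adjacent carbons would trim the gain further. A downhill step was expected, though less so than its all-carbon counterpart.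

The next question is how high the climb is. Unless something else is named, barriers are counted from the separated molecules and given in electronic energy, in the gas phase, at ωB97M-V/def2-TZVP//B3LYP-D3(BJ)/def2-SVP. The calculation gives a barrier of 20.5 kcal/mol at ωB97M-V/def2-TZVP//B3LYP-D3(BJ)/def2-SVP in the gas phase, in electronic energy, above the separated molecules. The blind forecast of 27.0 kcal/mol for the barrier in electronic energy above the separated molecules at ωB97M-V/def2-TZVP//B3LYP-D3(BJ)/def2-SVP in the gas phase turned out 6.5 kcal/mol too high.

That bare number is one of several ways to state the same saddle point. The end of this road is the quantity that enters a rate: the gap between the saddle point and the starting molecules at a stated temperature and standard state. The first stop on the way there is zero-point energy, where the step has a barrier of 22.7 kcal/mol at ωB97M-V/def2-TZVP//B3LYP-D3(BJ)/def2-SVP in the gas phase, in electronic energy with zero-point energy, above the separated molecules. As an enthalpy, the climb comes out as a barrier of 21.6 kcal/mol at ωB97M-V/def2-TZVP//B3LYP-D3(BJ)/def2-SVP in the gas phase, in enthalpy, above the separated molecules. In free energy, the step shows a barrier of 36.4 kcal/mol at ωB97M-V/def2-TZVP//B3LYP-D3(BJ)/def2-SVP in the gas phase, in free energy (harmonic, 1 atm), above the separated molecules. Going from electronic energy to free energy (harmonic, 1 atm) at B3LYP-D3(BJ)/def2-SVP in the gas phase raises the barrier, counted from the separated molecules, by 15.9 kcal/mol. Treating the low modes after Grimme brings a barrier of 36.9 kcal/mol at ωB97M-V/def2-TZVP//B3LYP-D3(BJ)/def2-SVP in the gas phase, in free energy (low modes after Grimme, 1 atm), above the separated molecules. On the molar standard state, the harmonic treatment brings a barrier of 34.6 kcal/mol at ωB97M-V/def2-TZVP//B3LYP-D3(BJ)/def2-SVP in the gas phase, in free energy (harmonic, 1 M), above the separated molecules. The Grimme treatment on that same standard state brings a barrier of 35.0 kcal/mol at ωB97M-V/def2-TZVP//B3LYP-D3(BJ)/def2-SVP in the gas phase, in free energy (low modes after Grimme, 1 M), above the separated molecules.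

Now to where the step leads. The step has a -32.7 kcal/mol reaction energy at ωB97M-V/def2-TZVP//B3LYP-D3(BJ)/def2-SVP in the gas phase, in electronic energy, between the separate, relaxed molecules of the two sides. The blind forecast of -16.0 kcal/mol for the reaction energy in electronic energy between the separate, relaxed molecules of the two sides at ωB97M-V/def2-TZVP//B3LYP-D3(BJ)/def2-SVP in the gas phase turned out 16.7 kcal/mol too high. The path has a -25.4 kcal/mol reaction energy at ωB97M-V/def2-TZVP//B3LYP-D3(BJ)/def2-SVP in the gas phase, in electronic energy, between the minima at the two ends of the path. It also has a -22.8 kcal/mol reaction energy at B3LYP-D3(BJ)/def2-SVP in the gas phase, in electronic energy, between the minima at the two ends of the path.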